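For the step `O=[S@:3]1[O:5][CH2:1][CH:4]=[CH:7][C@@H:6]1c1ccncc1>>O=[S:3]=[O:5].c1cc(/[CH:6]=[CH:7]\[CH:4]=[CH2:1])ccn1`, how high is the barrier, how long are the two breaking bonds at the transition state, and what does that transition state look like?

At first sight the forecaster reasoned that six electrons should move round the ring in a cycle and that the two breaking bonds need not go in step. The ring of the reactant holds six atoms, in the order S3, O5, C1, C4, C7 and C6. S3 also bears a doubly bonded oxygen, C6 carries the pyridyl ring, and C1 is a methylene end joined to O5. C6-S3 and C1-O5 break. C6-C7 and C4-C1 rise to double bonds, C7-C4 drops to a single bond, and O5-S3 rises to a double bond, so sulfur dioxide leaves and the diene remains.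

The forecaster argued that the carbon-sulfur bond should be the longer and weaker of the two from the start. It reasoned that radical or allylic character at C6 would spread into the pyridyl ring as C6-S3 stretched. C1-O5 was thought to have no such help, and it was expected to start as a shorter, stronger bond at an unsubstituted methylene carbon. The forecaster therefore expected C6-S3 to be stretched further than C1-O5 at the transition state. The forecaster reasoned that sulfur dioxide would leave readily as a very stable small molecule. It argued that the conjugated aryl diene would be stabilized as well. It assumed that the pyridyl group would add a little to the barrier, but it thought the loss should remain easy. The forecaster concluded that the transition state should be central, with the breaking bonds only partly broken and the new pi system only partly formed.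

The step drawn here, read from left to right, is a retro-hetero-Diels-Alder loss of sulfur dioxide from a sultine to a diene. The path runs in one stage.

The carbon-sulfur bond is the place to begin. The calculation has C6-S3 at 1.89 Å at the reactant end of the path and C6-S3 at 2.40 Å at the transition state. The forecast of 2.55 Å for C6-S3 is 0.15 Å longer than the calculated value and counts as a hit.

The carbon-oxygen bond comes next. The optimised structures show C1-O5 at 1.43 Å at the reactant end of the path and C1-O5 at 1.92 Å at the transition state. The forecast of 2.05 Å for C1-O5 is 0.13 Å longer than the calculated value and counts as a hit.

How far have the bonds come at the saddle point? Here the charges are IAO charges and the bond orders are of Wiberg's kind, in the IAO basis, at B3LYP-D3(BJ)/def2-SVP. The ring oxygen shows O5 with a charge of -0.56 e at the reactant end of the path and O5 with a charge of -0.66 e at the transition state. The sulfur atom shows S3 with a charge of 1.24 e at the reactant end of the path and S3 with a charge of 1.25 e at the transition state. The carbon that carries the pyridyl ring has C6 with a charge of -0.25 e at the reactant end of the path and C6 with a charge of -0.20 e at the transition state, and the methylene end has C1 with a charge of -0.06 e at the reactant end of the path and C1 with a charge of -0.11 e at the transition state.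

The two breaking bonds come with a bond order of 0.33 for C6-S3 and a bond order of 0.44 for C1-O5. The two bonds of the coming diene carry a bond order of 1.34 for C6-C7 and a bond order of 1.37 for C4-C1. The sulfur-oxygen bond inside the ring has a bond order of 1.11 for O5-S3, and the old ring double bond has a bond order of 1.48 for C7-C4.

The saddle point itself has a single imaginary frequency of 395i cm-1. C6-S3 makes up 18% of the stretching of the two breaking bonds in the imaginary mode, and C1-O5 makes up 82% of the stretching of the two breaking bonds in the imaginary mode.

Progress in bond order is the remaining matter of shape. C6-S3 stands at 60% of its change in bond order at the transition state, and C1-O5 stands at 54% of its change in bond order. The two breaking bonds have made 57% of their change in bond order on average. The blind forecast that the transition state would be central holds: the transition state is central.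

What remains is the energy of the step. Barriers are counted from the minimum at the reactant end of the path; unless something else is named they are given in electronic energy, in the gas phase, at ωB97M-V/def2-TZVP//B3LYP-D3(BJ)/def2-SVP. The path computed for this step runs through the endo saddle point. Between reactant and products the calculation places a reaction energy in electronic energy between the minima at the two ends of the path at ωB97M-V/def2-TZVP//B3LYP-D3(BJ)/def2-SVP in the gas phase that comes to 7.9 kcal/mol. The climb to the saddle point comes out as a barrier in electronic energy above the minimum at the reactant end of the path at ωB97M-V/def2-TZVP//B3LYP-D3(BJ)/def2-SVP in the gas phase that comes to 28.6 kcal/mol. The blind forecast of 23.0 kcal/mol for the barrier in electronic energy above the minimum at the reactant end of the path at ωB97M-V/def2-TZVP//B3LYP-D3(BJ)/def2-SVP in the gas phase lies 5.6 kcal/mol under the calculated value.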